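`C/[C:3](=[CH:7]\N)[CH2:6][C:2](N)=O`

Notes to self on a fork: one reactant, two rearrangements, and what differs is whether the amide carbon C2 itself or the amino group on it is handed over to the enamine carbon C7. The reactant is `C/[C:3](=[CH:7]\N)[CH2:6][C:2]([NH2:8])=O`. It has a double bond C3-C7, with an amino group on C7 and a methyl group on C3. A methylene carbon, C6, ties C3 to the amide carbon C2, and C2 bears the amide nitrogen N8.

Channel 1 with labels: `C/[C:3](=[CH:7]\N)[CH2:6][C:2](N)=O>>C[C:3]([CH:7](N)[C:2](N)=O)=[CH2:6]`. The whole amide group changes place. C2-C7 forms and C6-C2 breaks. In the drawn product C3-C7 drops to a single bond and C6-C3 rises to a double bond, so the product `C=C(C)C(N)C(N)=O` has a terminal methylene group and the amide sits on the carbon that holds the amino group.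

Channel 2 with labels: `C/[C:3](C[C:2](=O)[NH2:8])=[CH:7]\N>>C[C:3]1([CH:7](N)[NH2:8])C[C:2]1=O`. Here the amide is taken apart. C2-N8 breaks, N8-C7 forms, C2-C3 forms, and C3-C7 drops to a single bond. The product `CC1(C(N)N)CC1=O` is a three-membered ring ketone with a carbon bearing two amino groups attached to it.

In both channels the reacting atoms form a ring of four atoms at the transition state. For channel 1 these are C2, C6, C3 and C7; for channel 2 they are C2, C3, C7 and N8.

Questions to keep open while reading on. How long are the changing bonds at each saddle point? How far has each bond come? How high is each barrier, and how do the two products compare in energy?

Geometry of channel 1. The amide carbon sits between its old and its new partner, and C2-C7 at the transition state of channel 1, 1.84 Å, is shorter than C6-C2, 1.89 Å.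

Geometry of channel 2. The optimised saddle point has C2-C3 at 1.67 Å and N8-C7 at 1.85 Å and C2-N8 at 1.57 Å at the transition state of channel 2. For the two bonds to the nitrogen, N8-C7 at the transition state of channel 2, 1.85 Å, is longer than C2-N8, 1.57 Å.

Before any word on progress, the definition: the bond orders are of Wiberg's kind, in the IAO basis, at B3LYP-D3(BJ)/def2-SVP on the data set's geometries. For channel 1, on average the two forming and breaking bonds stand at 51% of their change in bond order at the transition state of channel 1. For channel 2, on average the three forming and breaking bonds stand at 52% of their change in bond order at the transition state of channel 2. On position, the transition state is central in both channels.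

Which bonds stand where within channel 2? On the two bonds at the amide carbon, C2-C3 is further along than C2-N8 at the transition state of channel 2. On the two bonds at the nitrogen, at the transition state of channel 2, C2-N8 is less advanced than N8-C7.

How evenly do the bonds change in each channel? In the calculation the synchronicity at the transition state of channel 1, 0.87, and that at the transition state of channel 2, 0.86, are about the same.

Now energies, with the convention noted once: what follows is electronic energy at B3LYP-D3/TZVP in the gas phase wherever nothing else is named, with each barrier counted from the reactant as the data set optimised it on its own. The energies are the RGD1 data set's own, at B3LYP-D3/TZVP; the set assigned each saddle point to its reaction with a trained classifier and reports no path followed from any of them at a DFT level; bond orders and charges are ours, at B3LYP-D3(BJ)/def2-SVP on the data set's geometries.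

Product side: the reaction energy in electronic energy at B3LYP-D3/TZVP in the gas phase (between the molecules of the two sides, each as the data set optimised it on its own) on channel 1, 5.1 kcal/mol, is lower than that on channel 2, 45.6 kcal/mol.

Barriers, both channels side by side: from channel 1 to channel 2 the barrier in electronic energy at B3LYP-D3/TZVP in the gas phase (above the reactant as the data set optimised it on its own) goes down by 11.1 kcal/mol, from 84.5 kcal/mol to 73.4 kcal/mol.

No winner is named among these channels: the data set holds further channels from this reactant that are not told here.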